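Look first at what is drawn: `c1ccc([CH:2]=[N+:1]=[N-:5])cc1.C[C:4]#[C:8]CO>>C[C:4]1=[C:8](CO)[C@H:2](c2ccccc2)[N:1]=[N:5]1`. On the left, C2 carries a phenyl ring and one hydrogen and is joined to N1, which in turn is joined to the end nitrogen N5. In the other molecule, the triple bond C8-C4 has a methyl group on C4 and a hydroxymethyl group on C8. On the right, C2-C8 and N5-C4 are new bonds, and the product has a five-membered ring holding both nitrogens and three carbons.

The step drawn here, read from left to right, is a 1,3-dipolar cycloaddition of a diazo compound to an alkyne.

The forecaster reasoned that the phenyl group on C2 would make this end less reactive. The forecaster judged the alkyne a poor partner, with two alkyl-type groups and no activating group. Bending both partners on the way up should add to the cost. For the overall energy change, the forecaster argued that the weak alkyne bonds would yield to stronger new single bonds, so a clear release of energy should follow. It reasoned that the azo unit in the five-membered ring would take some of that back.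

To put numbers on the step, here the level is ωB97M-V/def2-TZVP//B3LYP-D3(BJ)/def2-SVP in the gas phase, energies are told in electronic energy and a barrier is measured from the separated molecules, save where something else is named. The first number to look at is a barrier of 15.0 kcal/mol above the separated molecules, in electronic energy at ωB97M-V/def2-TZVP//B3LYP-D3(BJ)/def2-SVP in the gas phase. The blind forecast of 20.0 kcal/mol for the barrier in electronic energy above the separated molecules at ωB97M-V/def2-TZVP//B3LYP-D3(BJ)/def2-SVP in the gas phase proved 5.0 kcal/mol too high.

Now the other kinds of energy, one at a time. The first correction brings a barrier of 16.4 kcal/mol above the separated molecules, in electronic energy with zero-point energy at ωB97M-V/def2-TZVP//B3LYP-D3(BJ)/def2-SVP in the gas phase. The enthalpy of activation is the heat that must go in to bring the starting molecules up to the saddle point at constant pressure. Here the calculation has a barrier of 15.7 kcal/mol above the separated molecules, in enthalpy at ωB97M-V/def2-TZVP//B3LYP-D3(BJ)/def2-SVP in the gas phase. The next entry is a barrier of 30.5 kcal/mol above the separated molecules, in free energy (harmonic, 1 atm) at ωB97M-V/def2-TZVP//B3LYP-D3(BJ)/def2-SVP in the gas phase. A different handling of the low modes brings a barrier of 30.6 kcal/mol above the separated molecules, in free energy (low modes after Grimme, 1 atm) at ωB97M-V/def2-TZVP//B3LYP-D3(BJ)/def2-SVP in the gas phase. A change of standard state brings a barrier of 28.6 kcal/mol above the separated molecules, in free energy (harmonic, 1 M) at ωB97M-V/def2-TZVP//B3LYP-D3(BJ)/def2-SVP in the gas phase. With both changes in place, the figure is a barrier of 28.7 kcal/mol above the separated molecules, in free energy (low modes after Grimme, 1 M) at ωB97M-V/def2-TZVP//B3LYP-D3(BJ)/def2-SVP in the gas phase.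

From where does the count begin? The two molecules can also sit side by side before they react. From there the calculation has a barrier of 20.8 kcal/mol above the complex of the two partners, in electronic energy at ωB97M-V/def2-TZVP//B3LYP-D3(BJ)/def2-SVP in the gas phase. The same start yields a barrier of 22.8 kcal/mol above the complex of the two partners, in free energy (low modes after Grimme, 1 M) at ωB97M-V/def2-TZVP//B3LYP-D3(BJ)/def2-SVP in the gas phase.

Where does the step lead? The path ends with a reaction energy that comes to -48.4 kcal/mol between the minima at the two ends of the path, in electronic energy at ωB97M-V/def2-TZVP//B3LYP-D3(BJ)/def2-SVP in the gas phase. The geometry method has a reaction energy that comes to -41.7 kcal/mol between the minima at the two ends of the path, in electronic energy at B3LYP-D3(BJ)/def2-SVP in the gas phase. The free molecules show a reaction energy that comes to -54.2 kcal/mol between the separate, relaxed molecules of the two sides, in electronic energy at ωB97M-V/def2-TZVP//B3LYP-D3(BJ)/def2-SVP in the gas phase. The blind forecast of -35.0 kcal/mol for the reaction energy in electronic energy between the separate, relaxed molecules of the two sides at ωB97M-V/def2-TZVP//B3LYP-D3(BJ)/def2-SVP in the gas phase proved 19.2 kcal/mol too high.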